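Notes to self on `[CH2:6]=[CH:9][CH2:3][O:2][C:1](=[CH2:4])C1CCC1` going to `[CH2:3]=[CH:9][CH2:6][CH2:4][C:1](=[O:2])C1CCC1`. Start with what sits where. C1 carries a cyclobutyl ring, the ether oxygen O2 and the methylene end C4. O2 is joined to the allyl chain through C3, which runs on to C9 and the terminal C6. C3, C4, C6 and C9 bear nothing but hydrogen. As drawn, C4-C6 forms and O2-C3 breaks, C1-O2 rises to a double bond and C3-C9 rises to a double bond, while C4-C1 drops to a single bond and C9-C6 drops to a single bond. At the saddle point the reacting atoms form a ring of six atoms, a chair.

The forecaster reasoned that the cyclobutyl group, as a plain alkyl group on C1, would steady developing positive character at C1 and O2. It reasoned that this should take something off the barrier of an unsubstituted parent. For the reaction energy the forecaster argued that a strong carbonyl group and a carbon-carbon single bond would replace a carbon-oxygen single bond and a carbon-carbon double bond, so the ketone should lie below the ether.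

Convention for everything below: barriers are counted from the reactant at its lowest located minimum; unless something else is named they are given in electronic energy, in the gas phase, at ωB97M-V/def2-TZVP//B3LYP-D3(BJ)/def2-SVP. For the product side, the blind forecast of -18.0 kcal/mol for the reaction energy in electronic energy between the separate, relaxed molecules of the two sides at ωB97M-V/def2-TZVP//B3LYP-D3(BJ)/def2-SVP in the gas phase came out 2.4 kcal/mol too high. The saddle point stands at a barrier in electronic energy above the reactant at its lowest located minimum at ωB97M-V/def2-TZVP//B3LYP-D3(BJ)/def2-SVP in the gas phase that comes to 32.5 kcal/mol. On the height of that climb, the blind forecast of 26.0 kcal/mol for the barrier in electronic energy above the reactant at its lowest located minimum at ωB97M-V/def2-TZVP//B3LYP-D3(BJ)/def2-SVP in the gas phase came out 6.5 kcal/mol too low.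

Now the same saddle point in other kinds of energy. With the vibrational ground level included I get a barrier in electronic energy with zero-point energy above the reactant at its lowest located minimum at ωB97M-V/def2-TZVP//B3LYP-D3(BJ)/def2-SVP in the gas phase that comes to 31.4 kcal/mol. The enthalpy of activation is the gap between saddle point and reactant once zero-point and thermal energy are added to the electronic energy on both sides. Here going from electronic energy to enthalpy at B3LYP-D3(BJ)/def2-SVP in the gas phase lowers the barrier, counted from the reactant at its lowest located minimum, by 1.6 kcal/mol. Next in line is a barrier in free energy (harmonic, 1 atm) above the reactant at its lowest located minimum at ωB97M-V/def2-TZVP//B3LYP-D3(BJ)/def2-SVP in the gas phase that comes to 32.5 kcal/mol. With the soft vibrations handled differently, the calculation has a barrier in free energy (low modes after Grimme, 1 atm) above the reactant at its lowest located minimum at ωB97M-V/def2-TZVP//B3LYP-D3(BJ)/def2-SVP in the gas phase that comes to 32.3 kcal/mol. Changing the standard state leaves a barrier in free energy (harmonic, 1 M) above the reactant at its lowest located minimum at ωB97M-V/def2-TZVP//B3LYP-D3(BJ)/def2-SVP in the gas phase that comes to 32.5 kcal/mol.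

Then the starting point of the count. The path itself ends in a minimum of its own on the ether side, and from there the calculation finds a barrier in electronic energy above the minimum at the reactant end of the path at ωB97M-V/def2-TZVP//B3LYP-D3(BJ)/def2-SVP in the gas phase that comes to 31.7 kcal/mol.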